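Start with the two partners lying side by side and every bond still as drawn. One is the nitrile oxide `CC[C:7]#[N+:8][O-:2]`, a chain in which C7 carries an ethyl group and is joined to N8, which in turn is joined to O2; N8 is drawn with a positive charge and O2 with a negative one. The other is the bromoquinone `O=C1C=C(Br)C(=O)[CH:6]=[CH:1]1`, a six-membered ring with two carbonyl groups and two double bonds between carbons. One of those double bonds carries the bromine. The other one, C1-C6, has a hydrogen on each carbon, and this is the one that reacts.

The product `CC[C:7]1=[N:8][O:2][C@H:6]2C(=O)C(Br)=CC(=O)[C@@H:1]12` tells what has to happen. C7-C1 forms and O2-C6 forms, so a new ring closes onto the edge of the quinone. C7-N8 drops to a double bond, and C1-C6 drops to a single bond. The side of the quinone that bears the bromine keeps its double bond, and both carbonyl groups stay as they are. In the transition state the reacting atoms C7, N8, O2, C6 and C1 form a ring of five atoms.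

That leaves several things open. How high is the barrier? Where on the way does the top lie? Does the path have a resting place between the two closures? How far along is each of the two new bonds when it has made up its share of the change?

A few words on conventions are needed at this stage: energies are given in electronic energy at B3LYP-D3(BJ)/def2-SVP in the gas phase, unless something else is named, and a barrier is counted from the complex of the two partners, and bond orders are Wiberg bond orders in the IAO basis.

Now walk the path from the reactant end, watching the two gaps between the partners, carbon to carbon and oxygen to carbon. 3% into the stretch of the path in which the bonds change, the electronic energy at B3LYP-D3(BJ)/def2-SVP in the gas phase stands at 6.0 kcal/mol above the complex of the two partners; C7-C1 is 2.59 Å long (bond order 0.06), O2-C6 is 2.54 Å long (0.06).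

The next thing to look for is the top of the hill. According to the calculation, the transition state comes at 41% of the stretch of the path in which the bonds change, and judged by how far the bond changes have come, the transition state is early. For the height, the geometry's own level has a barrier in electronic energy above the complex of the two partners at B3LYP-D3(BJ)/def2-SVP in the gas phase that comes to 13.4 kcal/mol. A single-point energy on the same geometries yields a barrier in electronic energy above the complex of the two partners at ωB97M-V/def2-TZVP//B3LYP-D3(BJ)/def2-SVP in the gas phase that comes to 15.6 kcal/mol.

What about a resting place on the way? In the computed profile, the path runs in one stage.

Then come the two new bonds, each taken by itself. For the carbon-carbon closure, C7-C1 is half changed at 50% of the stretch of the path in which the bonds change. For the oxygen-carbon closure, O2-C6 is half changed at 60% of that stretch.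

What remains is the product end, where the new ring is to be inspected at the same two contacts. 97% into the stretch of the path in which the bonds change, the electronic energy at B3LYP-D3(BJ)/def2-SVP in the gas phase stands at 16.8 kcal/mol below the complex of the two partners; C7-C1 is 1.57 Å long (bond order 0.92), O2-C6 is 1.62 Å long (0.81).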